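`CS[C:7](=[S:2])[O:9][CH2:4][CH2:6]C1CC1`

The bonds H6-S2, H6-C6 and C4-O9 are the ones to be made and broken in `CS[C:7](=[S:2])[O:9][CH2:4][CH2:6]C1CC1>>CS[C:7]([SH:2])=[O:9].C1CC1[CH:6]=[CH2:4]`. As drawn, from left to right, this step is a Chugaev elimination. The left side holds one molecule, the xanthate ester `CS[C:7](=[S:2])[O:9][CH2:4][CH2:6]C1CC1`. In it, C7 bears S2 by a double bond, O9 by a single bond, and a methylthio group. O9 is joined to the methylene carbon C4, and C4 to C6, which carries H6, one further hydrogen and a cyclopropyl group. The right side holds two molecules. The first, `CS[C:7](=[O:9])[SH:2]`, is the methyl ester of a dithiocarbonic acid, with a thiol group at C7. The second, `[CH2:4]=[CH:6]C1CC1`, is vinylcyclopropane, in which C4 is the terminal methylene carbon and C6 is the alkene carbon that bears the three-membered ring. H6-S2 is the new bond: H6 passes from C6 to S2, and H6-C6 is lost. C4-O9 breaks, and C6-C4 rises to a double bond. O9-C7 also rises to a double bond, while C7-S2 drops to a single bond. At the transition state, the reacting atoms S2, C7, O9, C4, C6 and H6 form a ring of six atoms. The comparison is of electronic energies in the gas phase; each reaction energy is taken between the separate, relaxed molecules of the two sides; the geometries come from B3LYP-D3(BJ)/def2-SVP and stay the same at both levels. For this step the calculation gives a reaction energy of 13.0 kcal/mol at B3LYP-D3(BJ)/def2-SVP and of 11.0 kcal/mol at ωB97M-V/def2-TZVP: the reaction energy shifts by -2.0 kcal/mol. Among the 148 steps counted for this class, the median shift is -2.2 kcal/mol, with eight of ten between -3.2 kcal/mol and -0.7 kcal/mol; among those counted, this step lies inside that span. On a further step of the class, its reaction energy at B3LYP-D3(BJ)/def2-SVP less 2.2 kcal/mol stands for the one at ωB97M-V/def2-TZVP, allowing 1.5 kcal/mol, that span's farthest reach from its median; that margin is on the change of level alone. For this step the rule yields 13.0 kcal/mol less 2.2 kcal/mol, that is 10.8 kcal/mol; at ωB97M-V/def2-TZVP the calculation gives 11.0 kcal/mol, a gap of 0.2 kcal/mol, inside the margin.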